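`CC(C)(C)[C:1]1=[C:5](C)[CH2:6][C:4](=[O:7])[CH2:3]1>>CC(C)(C)[C:1]([C:5](C)=[CH2:6])=[CH2:3].[C-:4]#[O+:7]`

`C[C:5]1=[C:1](c2ncco2)[CH2:3][C:4](=[O:7])[CH2:6]1>>C[C:5]([C:1](c1ncco1)=[CH2:3])=[CH2:6].[C-:4]#[O+:7]`

One class holds both reactions shown: taken from left to right as drawn, either one is a cheletropic loss of carbon monoxide from a cyclic ketone to a diene.

The single change between the two structures is the group on C1: a tert-butyl group in the tert-butyl member, an oxazol-2-yl group in the oxazol-2-yl member. On the left-hand side of each reaction stands one molecule, a ketone with a five-membered ring that holds a carbon-carbon double bond. On the right-hand side stand two molecules, an open-chain diene and carbon monoxide. In both members, C3-C4 breaks and C6-C4 breaks. C4 and O7 are the carbon monoxide of the right-hand side, and the remaining ring atoms are the four carbons of the diene chain. C3-C1 rises to a double bond, and so does C5-C6. C1-C5 drops to a single bond. C4-O7 is drawn double on the left-hand side and triple on the right-hand side, with a formal negative charge on C4 and a formal positive charge on O7. The changed group is bonded to C1 on both sides, at a ring carbon of the ketone and at an inner carbon of the diene. It sits directly on an atom whose bonds change. C3 stands between C1 and C4 on the shorter way round the ring.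

Only the medium changes; the reaction energies stay electronic and at B3LYP-D3(BJ)/def2-SVP; a difference of 1.0 kcal/mol or less is too close to call; above that, the lower reaction energy is the more negative or less positive one; right-hand side less left-hand side, taken between the separate, relaxed molecules of the two sides: that is either member's reaction energy; the four numbers rest on the structures optimised in the gas phase.

In the gas phase the reaction energy of the tert-butyl member is 33.1 kcal/mol and that of the oxazol-2-yl member 35.8 kcal/mol, so that the tert-butyl member lies 2.7 kcal/mol lower.

The reaction energies in a conductor-like polarizable continuum model of toluene are 34.6 kcal/mol (the tert-butyl member) and 37.2 kcal/mol (the oxazol-2-yl member); the tert-butyl member's reaction energy is the lower of the two, by 2.6 kcal/mol.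

Subtracting the tert-butyl member's reaction energy from the oxazol-2-yl member's gives the energy of a formal exchange: the oxazol-2-yl member's reaction forwards, the tert-butyl member's backwards.

On going from the gas phase to the conductor-like model of toluene the reaction energy of the tert-butyl member shifts by +1.5 kcal/mol, the one of the oxazol-2-yl member by +1.4 kcal/mol; the difference reads +2.7 kcal/mol in the gas phase and +2.6 kcal/mol in the conductor-like model of toluene and so changes by 0.1 kcal/mol.

For 320 pairs from 264 reactions of the class, a pair's difference changes by a median of 0.2 kcal/mol, against 1.3 kcal/mol for a reaction energy alone, both as sizes; in eight pairs out of ten the change is 0.4 kcal/mol or less; a lower member is named in the gas phase in 192 pairs; in the conductor-like model of toluene that member stays lower in 178, gives way in none, and the call is too close in 14; that count includes this pair.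

For a pair of the class that was not counted, the difference in the gas phase is kept as the estimate in the conductor-like model of toluene, with 0.4 kcal/mol either way covering eight cases out of ten; the ranking is kept in 178 of 192 ranked pairs; for a single reaction energy the median shift is 1.3 kcal/mol, two times the difference's 0.2 kcal/mol or more; the accuracy of the continuum model is not what these counts test.

In this pair the difference changes by 0.1 kcal/mol, within the rule's 0.4 kcal/mol; the ranking is the same both times: the tert-butyl member lies lower in the gas phase and in the conductor-like model of toluene.

How often such an estimate holds was counted on some computed cases of the class; for further cases it may hold less often.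

On the same geometries the more reliable ωB97M-V/def2-TZVP gives gas-phase reaction energies of +26.6 kcal/mol for the tert-butyl member and +29.1 kcal/mol for the oxazol-2-yl member.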